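Student: When somebody quotes "the barrier" of this rearrangement, which number do they mean?

Tutor: Let us start from the drawing, `C[N:6]([CH2:7][CH:8]=[CH2:5])[C:4](C(F)(F)C(F)(F)F)=[CH2:9]>>C/[N:6]=[C:4](/C(F)(F)C(F)(F)F)[CH2:9][CH2:5][CH:8]=[CH2:7]`. N6 carries a methyl group, the allyl chain C7, C8, C5, and the vinyl carbon C4. C4 bears the pentafluoroethyl group and the terminal methylene C9. In the step C9-C5 forms and N6-C7 breaks. C4-N6 rises to a double bond and so does C7-C8, while C9-C4 drops to a single bond and so does C8-C5. The reacting atoms form a ring of six at the transition state, and its shape is a boat.

A forecaster who saw only the structures reasoned about both energies. It reasoned that the lone pair on N6 would push electrons toward C9 and help the new bond. It thought that the pentafluoroethyl group would weaken that push, so the climb should exceed that of a plain enamine. The forecaster expected the boat shape to cost extra over a chair. For the reaction energy the forecaster argued that trading the enamine for an imine and a strong carbon-carbon bond should release energy. It assumed that the fluorinated group would hardly tilt that balance.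

Before any number, the convention: barriers are counted from the reactant at its lowest located minimum; unless something else is named they are given in electronic energy, in the gas phase, at ωB97M-V/def2-TZVP//B3LYP-D3(BJ)/def2-SVP. In that convention the saddle point stands for a barrier of 45.6 kcal/mol in electronic energy above the reactant at its lowest located minimum at ωB97M-V/def2-TZVP//B3LYP-D3(BJ)/def2-SVP in the gas phase. On this height, the blind forecast of 34.0 kcal/mol for the barrier in electronic energy above the reactant at its lowest located minimum at ωB97M-V/def2-TZVP//B3LYP-D3(BJ)/def2-SVP in the gas phase was 11.6 kcal/mol too low. For the two sides of the step the calculation yields a -8.1 kcal/mol reaction energy in electronic energy between the separate, relaxed molecules of the two sides at ωB97M-V/def2-TZVP//B3LYP-D3(BJ)/def2-SVP in the gas phase. The blind forecast of -17.0 kcal/mol for the reaction energy in electronic energy between the separate, relaxed molecules of the two sides at ωB97M-V/def2-TZVP//B3LYP-D3(BJ)/def2-SVP in the gas phase was 8.9 kcal/mol too low.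

Now keep the saddle point and change the kind of energy. With the vibrations' ground level included, going from electronic energy to electronic energy with zero-point energy at B3LYP-D3(BJ)/def2-SVP in the gas phase lowers the barrier, counted from the reactant at its lowest located minimum, by 2.0 kcal/mol. One kind further, going from electronic energy to enthalpy at B3LYP-D3(BJ)/def2-SVP in the gas phase lowers the barrier, counted from the reactant at its lowest located minimum, by 2.3 kcal/mol. The harmonic free energy comes next, and there the same saddle point means a barrier of 44.6 kcal/mol in free energy (harmonic, 1 atm) above the reactant at its lowest located minimum at ωB97M-V/def2-TZVP//B3LYP-D3(BJ)/def2-SVP in the gas phase. The treatment of low modes after Grimme places each vibration's entropy between that of a harmonic oscillator and that of a free rotor, closer to the rotor the softer the vibration, while zero-point energy and enthalpy stay harmonic. With it the calculation arrives at a barrier of 44.1 kcal/mol in free energy (low modes after Grimme, 1 atm) above the reactant at its lowest located minimum at ωB97M-V/def2-TZVP//B3LYP-D3(BJ)/def2-SVP in the gas phase. At the other standard state one reads a barrier of 44.1 kcal/mol in free energy (low modes after Grimme, 1 M) above the reactant at its lowest located minimum at ωB97M-V/def2-TZVP//B3LYP-D3(BJ)/def2-SVP in the gas phase.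

The remaining question is where the count starts. Following the path back from the saddle point leads to a minimum of its own, and from there the climb is a barrier of 45.1 kcal/mol in electronic energy above the minimum at the reactant end of the path at ωB97M-V/def2-TZVP//B3LYP-D3(BJ)/def2-SVP in the gas phase.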